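In `Fc1ccccc1C[S:7][O:1][CH2:5][C:9]#[CH:3]>>Fc1ccccc1C[S@@:7]([CH:3]=[C:9]=[CH2:5])=[O:1]`, the bond to be made is C3-S7 and the bond to be broken is C5-O1. As drawn, from left to right, this step is a [2,3]-sigmatropic rearrangement of a propargylic sulfenate to an allenyl sulfoxide.

The reactant is an open chain of five reacting atoms. S7 is divalent: it holds O1 on one side and, on the other, the methylene carbon of a benzyl group. The benzene ring of that group has six carbons, and a fluorine stands on the ring carbon next to the one that bears the methylene. O1 is bonded to C5, a methylene carbon with two hydrogens. C5 is bonded to C9, the inner carbon of a terminal alkyne, and C3, the outer carbon of that alkyne, bears one hydrogen. S7 and C3 stand at the two ends of the chain, with no bond between them.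

Three further bonds change order as drawn. C9-C5 rises to a double bond, C3-C9 drops to a double bond, and O1-S7 rises to a double bond. The new connection places the three-carbon unit on sulfur through C3, which keeps its hydrogen, and C5 becomes the methylene end of a cumulated pair of double bonds that share C9. O1 now has S7 as its single neighbour. S7 bears O1, C3 and the benzyl group, and the product is drawn with a defined configuration at S7. The fluorobenzyl group stays on S7 throughout. At the transition state, the reacting atoms S7, O1, C5, C9 and C3 form a ring of five atoms.

Counted from the reactant at its lowest located minimum; in this class one molecule passes through the saddle point; all at B3LYP-D3(BJ)/def2-SVP in the gas phase, the geometries and harmonic frequencies too. Vibrations keep half a quantum each even at absolute zero: the zero-point energy; its change on the way to the saddle point goes into the barrier. 20.2 kcal/mol in electronic energy, 18.7 kcal/mol with zero-point energy: a correction of -1.5 kcal/mol. Four in five of 66 counted reactions of the class show a correction from -1.8 kcal/mol to -1.3 kcal/mol, median -1.5 kcal/mol. For a further reaction of the class: its electronic barrier less 1.5 kcal/mol, margin 0.3 kcal/mol: enough in at least four of five counted reactions. For this reaction the median correction gives 18.7 kcal/mol, the computed barrier 18.7 kcal/mol: a gap of 0.0 kcal/mol, inside the margin.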